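In `O=[C:7]=[CH2:1].C[Si](C)(C)C=[C:8]=[O:6]>>C[Si](C)(C)/C=[C:8]1/[CH2:1][C:7](=O)[O:6]1`, C1-C8 forms and C7-O6 forms, while C1-C7 drops to a single bond and C8-O6 drops to a single bond. The step drawn here, read from left to right, is a [2+2] cycloaddition of two ketenes to a 4-alkylidene beta-lactone (the diketene type). Two molecules stand on the reactant side. The parent ketene `[CH2:1]=[C:7]=O` has a methylene end, C1, joined by a double bond to its central carbon C7. The other ketene, `C[Si](C)(C)C=[C:8]=[O:6]`, has its central carbon C8 joined by a double bond to its oxygen O6, and a trimethylsilyl group stands on the carbon at its far end. One molecule stands on the product side, `C[Si](C)(C)/C=[C:8]1/[CH2:1][C:7](=O)[O:6]1`, and it holds a ring of four atoms. The parent ketene gives the pair C1 and C7 to that ring, the silyl ketene the pair C8 and O6. C1 bears two hydrogens and is now a methylene group within the ring. C7 carries the oxygen of the parent ketene as a carbonyl oxygen outside the ring, and with O6 on the same carbon the unit at C7 is an ester group. C8 carries a double bond to the carbon that holds the trimethylsilyl group, and that double bond lies outside the ring. The two reaction energies told here are taken between the separate, relaxed molecules of the two sides, as the product side's energy less the reactant side's; the class is one in which two molecules become one; geometries, harmonic frequencies and energies are all computed at B3LYP-D3(BJ)/def2-SVP in the gas phase; free energies are for ideal gases at 298.15 K, each species at 1 atm. This step's reaction energy: -21.1 kcal/mol in electronic energy, -3.8 kcal/mol in free energy; the correction is +17.3 kcal/mol. +13.6 kcal/mol is the entropy term by itself: two freely moving molecules have become one, which trades translation and rotation for vibration; the remaining +3.7 kcal/mol of the correction comes from zero-point energy and thermal enthalpy. Over 22,021 computed steps of every class in which two molecules become one (up to 28 non-hydrogen atoms), the corrections have their median at +18.1 kcal/mol; +16.1 kcal/mol to +19.7 kcal/mol holds four in five; for a similar step of a class not counted here: add 18.1 kcal/mol to its electronic reaction energy; margin 2.0 kcal/mol. That margin comes from the classes counted, most of them cycloadditions, and does not hold for every class: many steps that join two molecules add only about 15 kcal/mol. +17.4 kcal/mol is the median correction of 134 counted steps of this one class; four in five of them lie from +16.9 kcal/mol to +18.1 kcal/mol; this step's own correction lies inside that range. The reaction energy in free energy of a further step of this class is estimated by its electronic reaction energy plus 17.4 kcal/mol, the margin being 0.7 kcal/mol (how far that range reaches from its median); the two margins come from how far the corrections scatter; the error of the level itself is in neither. For this step the coarser estimate is -3.0 kcal/mol, the computed value -3.8 kcal/mol: 0.8 kcal/mol away, inside the coarser rule's margin of 2.0 kcal/mol. With the class's median instead, -21.1 kcal/mol plus 17.4 kcal/mol makes -3.7 kcal/mol, 0.1 kcal/mol away from the computed -3.8 kcal/mol, inside the class's margin of 0.7 kcal/mol; here the class's rule comes nearer.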